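The reaction `CC(=O)[N-:6]/[N+:1](C)=[N:3]/C.C1[CH:9]=[CH:7]1>>CC(=O)[N:6]1[N:1](C)[N:3](C)[C@H:9]2C[C@@H:7]12` calls for two new bonds, N3-C9 and N6-C7, and breaks none outright. The step drawn here, read from left to right, is a 1,3-dipolar cycloaddition of an azimine to an alkene. The azimine `C/[N:3]=[N+:1](\C)[N-:6]C(C)=O` is an open chain of three nitrogen atoms. N6 at one end bears the acetyl group and the formal negative charge, N1 in the middle bears a methyl group and the formal positive charge, and N3 at the other end bears a methyl group and is joined to N1 by a double bond. The alkene `[CH:7]1=[CH:9]C1` is cyclopropene, a three-membered ring of carbon atoms in which C9 and C7 share the double bond and each carries one hydrogen, while a methylene group bridges them. The product `CC(=O)[N:6]1[C@@H:7]2C[C@@H:9]2[N:3](C)[N:1]1C` is a neutral bicycle. In it, N3-C9 and N6-C7 close a five-membered ring of N6, N1, N3, C9 and C7. N3-N1 drops to a single bond, and C9-C7 drops to a single bond. The formal charges on N6 and N1 are gone. C9 and C7 are the two atoms shared by the five-membered ring and the three-membered ring, and each is drawn as a defined stereocentre. Reaction energies are differences between the separate, relaxed molecules of the two sides; one set of geometries, optimised at B3LYP-D3(BJ)/def2-SVP, serves both levels; the comparison is of electronic energies in the gas phase. The reaction energy of this step is -69.8 kcal/mol at B3LYP-D3(BJ)/def2-SVP, -60.8 kcal/mol at B3LYP-D3(BJ)/def2-TZVP; that is a shift of +9.0 kcal/mol. In this class, with 232 steps counted, the shift has its median at +10.0 kcal/mol; +8.5 kcal/mol to +11.5 kcal/mol holds eight of ten; this step is among those counted and lies inside that span. With a further step of this class in hand, add 10.0 kcal/mol to its reaction energy at B3LYP-D3(BJ)/def2-SVP to estimate the one at B3LYP-D3(BJ)/def2-TZVP; the margin is 1.5 kcal/mol, as far as that span reaches from the median; the margin tells how well the one level can stand in for the other in this class, not how accurate either is. This step by the rule: -69.8 kcal/mol plus 10.0 kcal/mol comes to -59.8 kcal/mol; at B3LYP-D3(BJ)/def2-TZVP the calculation gives -60.8 kcal/mol; the difference, 1.0 kcal/mol, is inside the margin.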